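`CC/[CH:1]=[N+:4](/C)[O-:6].C[CH:2]=[CH2:5]>>CC[C@@H:1]1[N:4](C)[O:6][C@H:2](C)[CH2:5]1`

`CC/[CH:1]=[N+:4](/C)[O-:6].FC(F)(F)[CH:2]=[CH2:5]>>CC[C@@H:1]1[N:4](C)[O:6][C@H:2](C(F)(F)F)[CH2:5]1`

Each of the two reactions drawn here, read from left to right, is a 1,3-dipolar cycloaddition of a nitrone to an alkene.

In both the methyl member and the trifluoromethyl member, the dipole is the same nitrone: C1 carries an ethyl group and a hydrogen and is double-bonded to N4, N4 carries a methyl group and a positive formal charge, and O6, bonded to N4, carries the negative one. The alkene in both has a methylene end, C5, double-bonded to C2, a carbon with one hydrogen and one substituent. Two bonds form, the same in both reactions: C1-C5 between the nitrone carbon and the methylene end, and O6-C2 between the nitrone oxygen and the substituted alkene carbon. C1-N4 drops to a single bond, C5-C2 drops to a single bond, and no pair of atoms bonded in the reactants comes apart. The one group that is changed is the substituent on C2: a methyl group in the methyl member, whose alkene is propene, and a trifluoromethyl group in the trifluoromethyl member. The changed group thus stands directly on an atom of a new bond. Each product is a saturated five-membered ring of C1, N4, O6, C2 and C5 without formal charges.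

One set of geometries, from B3LYP-D3(BJ)/def2-SVP, serves both levels; either member's barrier starts from the separated molecules; every barrier below is an electronic energy in the gas phase; a gap is called only where it is larger than 1.0 kcal/mol.

The methyl member's barrier stands at 8.5 kcal/mol and the trifluoromethyl member's at 5.7 kcal/mol at B3LYP-D3(BJ)/def2-SVP: the trifluoromethyl member has the lower barrier, by 2.8 kcal/mol.

At ωB97M-V/def2-TZVP the calculation gives 13.5 kcal/mol for the methyl member and 11.7 kcal/mol for the trifluoromethyl member: the trifluoromethyl member has the lower barrier, by 1.8 kcal/mol.

From B3LYP-D3(BJ)/def2-SVP to ωB97M-V/def2-TZVP the methyl member's barrier moves by +5.0 kcal/mol and the trifluoromethyl member's by +6.0 kcal/mol; the gap between the two, counted as the trifluoromethyl member's barrier less the methyl member's, changes from -2.8 kcal/mol to -1.8 kcal/mol, by 1.0 kcal/mol.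

With 340 pairs of 432 reactions of this class counted, the median size of a barrier's move is 5.3 kcal/mol, that of a gap's move 0.6 kcal/mol; 1.0 kcal/mol or less is the move of eight gaps in ten; of the 249 pairs whose gap is called at B3LYP-D3(BJ)/def2-SVP, the order at ωB97M-V/def2-TZVP is the same in 214, the reverse in 1 and too close to call in 34; the class's count takes in this pair too.

For a further pair of this class, the estimate of the gap at ωB97M-V/def2-TZVP is the gap at B3LYP-D3(BJ)/def2-SVP, to within 1.0 kcal/mol in eight cases of ten; a barrier by itself moves by 5.3 kcal/mol in the median, at least twice as far as a gap (0.6 kcal/mol); these numbers are on the change of level alone, not on how true either level is.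

This pair's own move of the gap, 1.0 kcal/mol, lies within the 1.0 kcal/mol that covers eight cases of ten; and the order stands: the lower barrier is the trifluoromethyl member's at B3LYP-D3(BJ)/def2-SVP and at ωB97M-V/def2-TZVP.

How often such an estimate holds was counted on some computed cases of the class; for further cases it may hold less often.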